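`N/[CH:1]=[C:8](\N)[C@H:9](O)[CH:2]=O`

Four carbon atoms, C1, C8, C9 and C2, make up the ring of reacting atoms at the saddle point. In the reactant `N/[CH:1]=[C:8](\N)[C@H:9](O)[CH:2]=O` the aldehyde carbon C2 hangs on C9, the carbon that bears the hydroxyl group. C9 is joined to C8, which carries an amino group, and C8 is double-bonded to C1, which carries the other amino group.

What has to change to reach `N[C@H:1]([CH:2]=O)/[C:8](N)=[CH:9]\O`? The aldehyde group moves from one end of the three-carbon chain to the other. C9-C2 breaks and C2-C1 forms. Along the chain, C8-C1 drops to a single bond and C9-C8 rises to a double bond. C1 ends as the carbon that holds both an amino group and the aldehyde group, and C9 ends as an alkene carbon with its hydroxyl group.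

How high is the saddle point of such a shift? A convention comes before any energy: what follows is electronic energy at B3LYP-D3(BJ)/def2-SVP in the gas phase wherever nothing else is named, with each barrier counted from the minimum at the reactant end of the path. For the climb to the saddle point, the optimised structures yield a barrier of 45.8 kcal/mol in electronic energy above the minimum at the reactant end of the path at B3LYP-D3(BJ)/def2-SVP in the gas phase.

Where does the product lie against the reactant? Across the whole step, the calculation finds a reaction energy of 2.6 kcal/mol in electronic energy between the minima at the two ends of the path at B3LYP-D3(BJ)/def2-SVP in the gas phase.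

What does the barrier become when the dispersion term is left out? A single point then has a barrier of 46.2 kcal/mol in electronic energy above the minimum at the reactant end of the path at B3LYP/def2-SVP//B3LYP-D3(BJ)/def2-SVP in the gas phase. Put as a difference, at B3LYP-D3(BJ)/def2-SVP, in electronic energy, the D3(BJ) dispersion term moves the barrier, counted from the minimum at the reactant end of the path, by 0.4 kcal/mol, which counts as about the same. The accompanying value for the two ends is a reaction energy of 3.5 kcal/mol in electronic energy between the minima at the two ends of the path at B3LYP/def2-SVP//B3LYP-D3(BJ)/def2-SVP in the gas phase.

What does the remaining level say of the same structures? Its single points come to a barrier of 47.0 kcal/mol in electronic energy above the minimum at the reactant end of the path at ωB97M-V/def2-TZVP//B3LYP-D3(BJ)/def2-SVP in the gas phase, and for the two ends to a reaction energy of 3.8 kcal/mol in electronic energy between the minima at the two ends of the path at ωB97M-V/def2-TZVP//B3LYP-D3(BJ)/def2-SVP in the gas phase. As for the shift, set against B3LYP-D3(BJ)/def2-SVP, ωB97M-V/def2-TZVP//B3LYP-D3(BJ)/def2-SVP raises the barrier, counted from the minimum at the reactant end of the path, by 1.2 kcal/mol, both in electronic energy in the gas phase.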